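One reaction lies in front of me: `c1cc(O)ccc1/C=C/C(O[C@@H]1C[C@@](C(O)=O)(OC[C:5]#[CH:3])C[C@@H](O)[C@H]1O)=O.c1c(ccc([N:9]=[N+:1]=[N-:8])c1)OC>>OC([C@]1(C[C@@H](OC(=O)/C=C/c2ccc(O)cc2)[C@@H]([C@H](O)C1)O)OC[c:5]1[cH:3][n:8][n:1][n:9]1-c1ccc(OC)cc1)=O`. The forecaster's first thought would be that both new bonds form in one thermal step, with no metal to help. The forecaster was shown the drawings, the changing bonds, the method and the questions, and no number. This is a cycloaddition of an azide to a terminal alkyne that gives the 1,5-triazole.

I fix the atoms before going on. N9 carries the anisyl ring. N1 is the central azide nitrogen and N8 the terminal one. C3 is the terminal alkyne carbon, and C5 carries the methylene group. In the product C3 is bonded to N8 and C5 to N9.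

Now the barrier. The forecaster judged the alkyne unactivated. It reasoned that the propargylic ether oxygen would pull only mildly. It thought the acid and ester groups too remote to matter. It reasoned that the methoxy group would help little. The barrier should come mainly from bending the azide and the alkyne and from losing azide conjugation. Contacts between the anisyl ring and the substrate should add to the barrier, though some might persist at the transition state. The aryl ring beside the substituted alkyne carbon should raise it slightly too.

Next, the lengths. The transition state should be early, with both forming bonds long. It should be modestly asynchronous. The forecaster reasoned that C3 could approach N8 closely. C5-N9 should be held back by contact between the aryl ring and the propargylic methylene group. The forecaster therefore expected C3-N8 to be the shorter of the two and C5-N9 the longer.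

Now the calculation. The origin of the structures and energies is OrbMol v2 (a neural network potential). The potential stands in for ωB97M-V with def2-TZVPD. A small network taught on related steps at the potential's target DFT level corrected geometries and energies alike. Numbers mean gas-phase electronic energy, counted from the complex of both partners.

How large is the barrier? The climb comes out as a barrier of 25.0 kcal/mol. The blind forecast of 24.0 kcal/mol for the barrier proved 1.0 kcal/mol too low. Next comes a reaction energy of -64.4 kcal/mol from one end of the path to the other. The barrier counts from one arrangement and conformer of the partners, and a lower one may exist.

I turn to the bonds. Bond orders (Wiberg) and charges come from GFN2-xTB. The two new bonds come up for inspection here. I find a C3-N8 bond order of 0.32 at the saddle and a C5-N9 bond order of 0.24. The alkyne carbons are next, and the calculation returns a C3-C5 bond order of 2.55. The azide chain shows an N9-N1 bond order of 1.43 and an N1-N8 bond order of 2.06.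

That leaves the distances, and I take the product side as my reference. It has a C3-N8 separation of 1.36 Å at the path's product end and C5-N9 at 1.36 Å at the path's product end. Now the saddle point, one bond at a time. The optimised structure has a C3-N8 length of 2.06 Å in the transition structure. The guess of 2.10 Å for C3-N8 turned out 0.04 Å too long. The bond to the anisyl nitrogen remains. There I find C5-N9 at 2.19 Å at the transition state. The guess of 2.18 Å for C5-N9 ended up 0.01 Å too short.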